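`CO[B:3](OC)[C@H:7]1[CH:9]=[CH:2][CH:8]=[C:6]1c1ccncc1>>CO[B:3](OC)[C@@H:9]1[CH:7]=[C:6](c2ccncc2)[CH:8]=[CH:2]1`

`CC[C:6]1=[CH:8][CH:2]=[CH:9][C@H:7]1[B:3](OC)OC>>CC[C:6]1=[CH:7][C@H:9]([B:3](OC)OC)[CH:2]=[CH:8]1`

Each of the two reactions drawn here, read from left to right, is a [1,5]-sigmatropic shift of a boryl group around a cyclopentadiene ring.

One change separates the two structures: the group on C6, a 4-pyridyl ring in the 4-pyridyl member and an ethyl chain in the ethyl member. Everything else in the two drawings is identical, labels included, except that the boron-bearing carbon is drawn with opposite handedness in the two members, which makes no difference to the barriers. Each reactant has a five-carbon ring made of C7, C9, C2, C8 and C6. C7 is the one saturated ring carbon. It carries one hydrogen and the boryl group, and the boron of that group, B3, has two methoxy groups on it. The 4-pyridyl group is a six-membered ring with one nitrogen, joined to C6 through the carbon across from that nitrogen. The ethyl group is a two-carbon chain joined through its methylene end.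

In both reactions B3-C9 forms and B3-C7 breaks, so boron ends up on C9, the ring neighbour of C7. In the ring, C7-C6 rises to a double bond and C2-C8 rises to a double bond; C9-C2 drops to a single bond and C8-C6 drops to a single bond. C6 is bonded to C7, so the changed group stands next to the carbon that gives up boron, and C6 has no bond to B3 on either side. Each product is a cyclopentadiene isomer of its reactant: C9 is now the saturated ring carbon, carrying one hydrogen and the boryl group, and C7 lies between it and C6.

The numbers compared are electronic energies in the gas phase; the zero of both barriers is the reactant at its lowest located minimum; the geometries come from B3LYP-D3(BJ)/def2-SVP for both levels; which barrier is the lower is said only for gaps over 1.0 kcal/mol.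

At M06-2X/def2-TZVP the calculation gives 13.0 kcal/mol for the 4-pyridyl member and 14.5 kcal/mol for the ethyl member; the 4-pyridyl member's is the lower by 1.5 kcal/mol.

At ωB97M-V/def2-TZVP the barrier is 14.4 kcal/mol for the 4-pyridyl member and 15.7 kcal/mol for the ethyl member; the 4-pyridyl member's is the lower by 1.3 kcal/mol.

Going from M06-2X/def2-TZVP to ωB97M-V/def2-TZVP, the barrier of the 4-pyridyl member moves by +1.4 kcal/mol, that of the ethyl member by +1.2 kcal/mol; the gap between the two, counted as the ethyl member's barrier less the 4-pyridyl member's, changes from +1.5 kcal/mol to +1.3 kcal/mol, by 0.2 kcal/mol.

Taking the counted pairs of the class together, 71 pairs of 53 reactions, the median size of a barrier's move is 0.8 kcal/mol, that of a gap's move 0.2 kcal/mol; 0.3 kcal/mol or less holds for eight of ten gaps; where the gap is called at M06-2X/def2-TZVP, in 37 pairs, the order holds at ωB97M-V/def2-TZVP in 33, turns in none and is too close to call in 4; the count holds this pair too.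

When a further pair of the class is taken up, the gap at ωB97M-V/def2-TZVP is estimated as the gap at M06-2X/def2-TZVP, plus or minus 0.3 kcal/mol in eight cases of ten; the barriers themselves move at least twice as far: 0.8 kcal/mol in the median against 0.2 kcal/mol; the 0.3 kcal/mol comes from the spread of the gaps' moves and holds nothing of the error of either level.

Here the gap moves by 0.2 kcal/mol and so lies within the 0.3 kcal/mol that eight of ten keep; the pair's order holds: the 4-pyridyl member has the lower barrier at M06-2X/def2-TZVP and at ωB97M-V/def2-TZVP.

How often such an estimate holds was counted on some computed cases of the class; for further cases it may hold less often.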